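Exam question: for the step `C/[N:6]=[N+:5](\C)[N-:4]C(=O)C(F)(F)F.c1coc([C:8]#[CH:2])c1>>C[N:6]1[N:5](C)[N:4](C(=O)C(F)(F)F)[CH:2]=[C:8]1c1ccco1`, which bonds change, where on the path does the transition state lie, and how high is the barrier?

Answer. Two bonds have to be made, N6-C8 and N4-C2, and the drawing shows none that breaks outright. N6-N5, drawn double in the azimine `C/[N:6]=[N+:5](\C)[N-:4]C(=O)C(F)(F)F`, drops to a single bond. C8-C2, drawn triple in the alkyne `[CH:2]#[C:8]c1ccco1`, ends up drawn double. The azimine chain runs N6, N5, N4. N6 carries a methyl group. N5 carries the second methyl group and the formal positive charge. N4 carries the formal negative charge and the trifluoroacetyl group. In the alkyne, C8 bears the furan ring, attached through the ring carbon next to the ring oxygen, and C2 is the terminal carbon with its hydrogen.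

The two ends of the chain take up the two alkyne carbons: N6 goes to C8 and N4 goes to C2, so a ring closes. That ring of the drawn product holds five atoms: N6, N5, N4, C2 and C8. The furan ring stays on C8 and the trifluoroacetyl group stays on N4. Each of the three nitrogens in the drawn product has three single bonds, and none of them carries a formal charge.

The step drawn here, read from left to right, is a 1,3-dipolar cycloaddition of an azimine to an alkyne.

Energies are given in electronic energy at B3LYP-D3(BJ)/def2-SVP in the gas phase, unless something else is named, and a barrier is counted from the complex of the two partners. Further, by bond order is meant the Wiberg bond order in the IAO basis, by charge the IAO charge.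

How far apart do N6 and C8, and N4 and C2, stand at a point on the climb? 25% into the stretch of the path in which the bonds change, the electronic energy at B3LYP-D3(BJ)/def2-SVP in the gas phase stands at 13.8 kcal/mol above the complex of the two partners; N6-C8 is 2.43 Å long (bond order 0.14), N4-C2 is 2.24 Å long (0.19).

Where does the transition state lie? The transition state comes at 40% of the stretch of the path in which the bonds change.

How high is it? The calculation finds a 16.0 kcal/mol barrier in electronic energy above the complex of the two partners at B3LYP-D3(BJ)/def2-SVP in the gas phase. Beside it comes an 18.6 kcal/mol barrier in electronic energy above the complex of the two partners at ωB97M-V/def2-TZVP//B3LYP-D3(BJ)/def2-SVP in the gas phase.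

How far have the bond changes come at that saddle point? Judged by how far the bond changes have come, the transition state is early. The path runs in one stage.

Past the saddle point, the pairs to look at are again N6 with C8 and N4 with C2. 74% into the stretch of the path in which the bonds change, the electronic energy at B3LYP-D3(BJ)/def2-SVP in the gas phase stands at 1.9 kcal/mol below the complex of the two partners; N6-C8 is 1.90 Å long (bond order 0.69), N4-C2 is 1.62 Å long (0.84).

The point at 74% of that stretch is not the path's end: its energy stands 53.7 kcal/mol above the minimum at the product end of the path. The step as a whole comes with a -55.6 kcal/mol reaction energy in electronic energy between the minima at the two ends of the path at B3LYP-D3(BJ)/def2-SVP in the gas phase.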